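`C[C@@H]([OH:1])[CH2:9][CH2:6][OH:3]`

Six atoms make up the ring at the saddle point in which all the bonds change: O1, H1, O3, C6, H9 and C9. The starting diol is `C[C@@H](O)CCO`, with labels `C[C@@H]([OH:1])[CH2:9][CH2:6][OH:3]`. O1 is the oxygen of the secondary alcohol and carries H1. C9 is the methylene carbon next to the carbinol carbon, and H9 is one of its hydrogens. C6 is the end carbon, which holds the hydroxyl oxygen O3.

Reading the products tells what has to happen. H1 passes from one oxygen to the other: O1-H1 breaks and O3-H1 forms. With that, C6-O3 breaks, and O3 leaves with its two hydrogens as water, `O`. C6 needs a new partner, and it takes H9 from its neighbour: C9-H9 breaks and C6-H9 forms, which turns C6 into a methyl group. C9 is then closed by the oxygen: O1-C9 forms. The result is the three-membered ether ring of `C[C@H]1O[C@@H]1C`, with a methyl group on each ring carbon. Three bonds form and three break, all in the same step.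

As a bench chemist I read a barrier in a paper as a number tied to a method. How high is this one, and how does the number differ when the same structures are put through other methods? A word on conventions: energies are given in electronic energy at B3LYP-D3(BJ)/def2-SVP in the gas phase, unless something else is named, and a barrier is counted from the minimum at the reactant end of the path. The saddle point and the minima on both sides were optimised at B3LYP-D3(BJ)/def2-SVP; the other levels are single points on those structures.

For the climb out of the diol, the calculation finds a barrier of 85.3 kcal/mol in electronic energy above the minimum at the reactant end of the path at B3LYP-D3(BJ)/def2-SVP in the gas phase. The far side of the step comes out as a 17.5 kcal/mol reaction energy in electronic energy between the minima at the two ends of the path at B3LYP-D3(BJ)/def2-SVP in the gas phase.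

What does the dispersion term contribute? Leaving it out gives a barrier of 85.4 kcal/mol in electronic energy above the minimum at the reactant end of the path at B3LYP/def2-SVP//B3LYP-D3(BJ)/def2-SVP in the gas phase. Put as a difference, at B3LYP-D3(BJ)/def2-SVP, in electronic energy, the D3(BJ) dispersion term moves the barrier, counted from the minimum at the reactant end of the path, by 0.1 kcal/mol, which counts as about the same.

Next comes M06-2X/def2-TZVP, with a barrier of 88.8 kcal/mol in electronic energy above the minimum at the reactant end of the path at M06-2X/def2-TZVP//B3LYP-D3(BJ)/def2-SVP in the gas phase and a 15.2 kcal/mol reaction energy in electronic energy between the minima at the two ends of the path at M06-2X/def2-TZVP//B3LYP-D3(BJ)/def2-SVP in the gas phase. Against the starting level, going from B3LYP-D3(BJ)/def2-SVP to M06-2X/def2-TZVP//B3LYP-D3(BJ)/def2-SVP, in electronic energy in the gas phase, raises the barrier, counted from the minimum at the reactant end of the path, by 3.5 kcal/mol.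

The remaining level yields a barrier of 86.2 kcal/mol in electronic energy above the minimum at the reactant end of the path at ωB97M-V/def2-TZVP//B3LYP-D3(BJ)/def2-SVP in the gas phase, alongside a 15.6 kcal/mol reaction energy in electronic energy between the minima at the two ends of the path at ωB97M-V/def2-TZVP//B3LYP-D3(BJ)/def2-SVP in the gas phase. Here going from B3LYP-D3(BJ)/def2-SVP to ωB97M-V/def2-TZVP//B3LYP-D3(BJ)/def2-SVP, in electronic energy in the gas phase, moves the barrier, counted from the minimum at the reactant end of the path, by 0.9 kcal/mol, which counts as about the same.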